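We begin with what the forecaster could see: the structures, the bonds that change, the level, the medium and the question asked. It could see no number of the calculation, so everything it said comes from the drawing alone.

Let us put the step on the board: `[CH:7]#[N+:9][CH2-:4].C[C:2](CC#N)=[CH2:1]>>C[C@@:2]1(CC#N)[CH:7]=[N:9][CH2:4][CH2:1]1`. The step drawn here, read from left to right, is a 1,3-dipolar cycloaddition of a nitrile ylide to an alkene. Partner A is `[CH:7]#[N+:9][CH2-:4]`, which bears C4, C7 and N9, and partner B is `[CH2:1]=[C:2](C)CC#N`, which bears C1 and C2.

Now we read the drawing slowly, atom by atom. In partner A, C7 carries one hydrogen and is triply bonded to N9, and N9 is joined to C4, a methylene carbon with the formal negative charge. N9 bears the formal positive charge. In partner B, C1 is the terminal methylene carbon of the double bond, and C2 carries a methyl group and a cyanomethyl group. Two bonds form, C7-C2 and C4-C1. The double bond C2-C1 drops to a single bond, and the triple bond C7-N9 drops to a double bond. The product holds a five-membered ring with one nitrogen in it.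

That much stands on the board for anyone to read. Now we follow the forecaster's reasoning, one move at a time. The forecaster reasoned that the highest occupied orbital of partner A should sit mainly on C4, which is probably mistaken, since in a simple nitrile ylide that orbital is usually taken to be largest on the nitrile carbon, here C7. It expected the acceptor orbital of partner B to carry its larger lobe on C1. The forecaster concluded that C4-C1 should run ahead and be the shorter forming bond at the transition state. It expected C7-C2 to stay longer, since that bond would join the dipole to the carbon bearing both substituents. The forecaster reasoned that trading the reactive dipole for two strong bonds should release a great deal of energy. It concluded that the transition state should be early, with both forming bonds still long. The forecaster guessed a value for the barrier above the complex of the two partners, allowing for some penalty at the substituted alkene terminus. It guessed a distance for each of the two forming bonds as well.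

Now we turn to the calculation. Unless the sentence names something else, read every energy as enthalpy at ωB97M-V/def2-TZVP on geometries from B3LYP-D3(BJ)/def2-SVP in the gas phase and every barrier as measured from the complex of the two partners. What kind of path do we have? In the calculation, the path runs in one stage.

How high is the step? Level after level on the same structures (the saddle point and the minima on both sides, from B3LYP-D3(BJ)/def2-SVP), the barrier in enthalpy above the complex of the two partners in the gas phase reads 9.2 kcal/mol at B3LYP-D3(BJ)/def2-SVP, 8.9 kcal/mol at M06-2X/6-311+G(d,p), 9.8 kcal/mol at M06-2X/def2-TZVP, 7.6 kcal/mol at PBE0-D3(BJ)/def2-SVP and 10.1 kcal/mol at ωB97M-V/def2-TZVP. The blind forecast of 9.0 kcal/mol for the barrier in enthalpy above the complex of the two partners at ωB97M-V/def2-TZVP//B3LYP-D3(BJ)/def2-SVP in the gas phase came out 1.1 kcal/mol too low, which counts as a hit. Across the whole step, between its two ends, we write down a reaction energy of -67.7 kcal/mol in enthalpy between the minima at the two ends of the path at ωB97M-V/def2-TZVP//B3LYP-D3(BJ)/def2-SVP in the gas phase.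

What about the frontier orbitals of the two partners? Here the gap from the HOMO of partner B to the LUMO of partner A at B3LYP-D3(BJ)/def2-SVP, 7.0 eV, is larger than the gap from the HOMO of partner A to the LUMO of partner B at B3LYP-D3(BJ)/def2-SVP, 5.5 eV.

Next we go to the saddle point and take up the forming bonds one at a time. The optimised structure has a C7-C2 distance of 2.40 Å at the transition state. The forecast of 2.50 Å for C7-C2 came out 0.10 Å too long, which counts as a hit. The other forming bond stands at a C4-C1 distance of 2.46 Å. The forecast of 2.25 Å for C4-C1 came out 0.21 Å too short. C4-C1 at the transition state, 2.46 Å, is longer than C7-C2, 2.40 Å. The blind forecast that C4-C1 would be the shorter of the forming bonds does not hold. For scale, we write the product end beside them, with a C7-C2 distance of 1.53 Å at the product end of the path and a C4-C1 distance of 1.55 Å.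

Distances are one measure, and we want a second one. For what comes next, charges are IAO charges and bond orders are Wiberg bond orders in the IAO basis, at B3LYP-D3(BJ)/def2-SVP. Partner A has given up 0.11 e of charge at the transition state, and partner B has taken up 0.11 e of charge at the transition state. Inside the old framework, the saddle point has C2-C1 with a bond order of 1.65 at the transition state and N9-C4 with a bond order of 1.45. The two new bonds stand at C7-C2 with a bond order of 0.24 and C4-C1 with a bond order of 0.26.

How far has the step come at the saddle point? The two forming bonds have made 25% of their change in bond order on average. Along the path C4-C1 and C7-C2 change together. The blind forecast that the transition state would be early holds: the transition state is early.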